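A: Every bond survives each of these steps, and the form at the end is drawn like the form at the start. Each shows a biaryl-type turn through the plane.

B: Where do the numbers come from?

A: Geometries and energies are those of the neural network potential OrbMol v2.

B: Begin with the first structure, then.

A: Here is molecule A: `c1[cH:5][c:3]([c:4](cc1C)Cl)-[c:2]1[cH:1]ccc2[n:7]1[cH:8]c(n2)Cc1nc2nc(Cl)ccc2[nH]1`. The bond C2-C3 joins a benzene ring carrying a methyl group to the pyridine ring of a fused pair, the partner being an imidazole ring. A methylene on that imidazole ring leads to a second fused pair, an imidazole on a chlorinated pyridine.

B: What stands at the axis?

A: Of the four atoms beside the axis of molecule A, C4 bears a chlorine, C5 bears a hydrogen, N7 belongs to a fused ring and C1 bears a hydrogen.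

B: And what meets what on the way through?

A: Going through the plane brings N7 of molecule A past C5 and C1 past C4. On the edge where N7 of molecule A faces C5, the closest contact at the saddle point is H8···H5 at 1.61 Å.

B: Give me the angles.

A: At the start the twist about C2-C3 of molecule A is about 70°, at the transition state 6°, at the end about 70°.

B: Next structure?

A: This is molecule B: `C1c2nc(sc2CNC1)C(Nc1[c:9]([c:11]([cH:12]cc1)-[c:16]1[c:14]2cnn(c2cc[cH:15]1)C)[CH3:10])=O`. The bond C11-C16 joins a benzene ring carrying an amide nitrogen to the benzene half of a fused pair, the partner being a pyrazole ring with a methyl group on one nitrogen. The amide carbonyl leads to a thiazole ring fused to a saturated ring holding a secondary amine.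

B: Which atoms flank this bond?

A: Of the four atoms beside the axis of molecule B, C12 bears a hydrogen, C9 bears a methyl group, C15 bears a hydrogen and C14 belongs to a fused ring.

B: Who passes whom here?

A: Going through the plane brings C9 of molecule B past C15 and C12 past C14. Where C9 of molecule B passes C15, the nearest approach is H10···H15 at 1.89 Å.

B: And the angles for this one?

A: At the saddle point the twist of one ring against the other of molecule B comes to 3°; it is about 60° at the start and about 60° at the end.

B: And the last structure?

A: That one is molecule C: `n12cn[n:17][c:19]2[c:20]([cH:18]nc1NCc1c(ccc2OCCc21)F)-[c:22]1[cH:21]cc(C)n[c:24]1C`. The bond C20-C22 joins a pyridine ring to the pyrimidine ring of a fused pair, the partner being a triazole ring that holds N17. From the pyrimidine ring an amine nitrogen and a methylene lead to a fluorinated benzene ring fused to an oxygen-bearing ring.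

B: What flanks the axis this time?

A: Around C20-C22 of molecule C, C18 bears a hydrogen, C19 belongs to a fused ring, C21 bears a hydrogen and C24 bears a methyl group.

B: Which atoms pair up as it turns?

A: In the flat form of molecule C C19 lines up with C21, and C18 with C24. Where C19 of molecule C passes C21, N17···H21 closes to 2.05 Å in the transition structure.

B: How far does it turn?

A: The twist of one ring against the other of molecule C reads 0° at the saddle, against about 45° at the start and about 45° at the end.

B: What did the calculation learn from?

A: The potential imitates ωB97M-V in def2-TZVPD.

B: How do the barriers rank?

A: The measure is gas-phase electronic energy, from the starting form. The computation shows a climb of 5.1 kcal/mol to the saddle point for molecule C and a 14.5 kcal/mol barrier for molecule B. It also gives a 19.9 kcal/mol barrier for molecule A. A single starting conformer stands behind each barrier.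

B: Where do the ends land?

A: The end of molecule A lies at 0.2 kcal/mol against the start, which counts as level. The end minus the start of molecule B comes to 0.5 kcal/mol, and the two count as level. The end of molecule C lies at 0.2 kcal/mol against the start, which counts as level.

B: How far did the search for saddle points go?

A: Each molecule has one computed transition state here, and others may exist.

B: Give me the order, then.

A: Ranked by rising barrier: molecule C, molecule B, molecule A.

B: And what does that order cover?

A: These are different molecules, so a gap in barrier need not come from the axis alone.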